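`[H]/N=C1/C[O:9][C@H:4](C)[O:5]1`

Let us put the bond changes on the whiteboard. O9-H4 forms. C4-H4 breaks. C4-O9 breaks. The reactant is `[H]/N=C1/C[O:9][C@H:4](C)[O:5]1`, a five-membered ring in which C4 carries a methyl group and H4 and is bonded to both ring oxygens, O9 and O5. The product is `[H]/N=C(/C[OH:9])[O+:5]=[C-:4]C`, an open chain. The former H4 now stands on O9, which has become a hydroxyl oxygen, and C4 keeps its methyl group and O5. C4-O5 is drawn single in the ring and double in the open chain, with a formal positive charge on O5 and a formal negative charge on C4.

So we have one hydrogen that leaves a carbon for the oxygen next to it, while that same carbon and oxygen let go of each other. At the saddle point the reacting atoms C4, H4 and O9 form a ring of three atoms.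

We located that saddle point, and the minima on both sides of it, at B3LYP-D3(BJ)/def2-SVP in the gas phase. The other two levels are single points on those geometries. What we ask is this: how high is the barrier for this step, and by how much does the number move when we change the level and keep the structures?

We need a convention before any energy goes on the board: what follows is electronic energy at B3LYP-D3(BJ)/def2-SVP in the gas phase wherever nothing else is named, with each barrier counted from the minimum at the reactant end of the path.

We take the shifts ahead of the barriers themselves, beginning with the level that keeps the basis set. The calculation gives that going from B3LYP-D3(BJ)/def2-SVP to B3LYP/def2-SVP//B3LYP-D3(BJ)/def2-SVP, in electronic energy in the gas phase, moves the barrier, counted from the minimum at the reactant end of the path, by 0.0 kcal/mol, which counts as about the same.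

Next we go over to the third level. Here the calculation gives that going from B3LYP-D3(BJ)/def2-SVP to M06-2X/def2-TZVP//B3LYP-D3(BJ)/def2-SVP, in electronic energy in the gas phase, raises the barrier, counted from the minimum at the reactant end of the path, by 7.0 kcal/mol.

Now we write the barriers themselves side by side, and the calculation gives that on the geometries optimised at B3LYP-D3(BJ)/def2-SVP, the saddle point's and those of the minima on both sides, the barrier in electronic energy above the minimum at the reactant end of the path in the gas phase comes to 72.1 kcal/mol at B3LYP-D3(BJ)/def2-SVP, 72.1 kcal/mol at B3LYP/def2-SVP and 79.1 kcal/mol at M06-2X/def2-TZVP.

How does the open chain lie relative to the ring? At the geometry's own level the calculation gives a reaction energy in electronic energy between the minima at the two ends of the path at B3LYP-D3(BJ)/def2-SVP in the gas phase that comes to 63.1 kcal/mol.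

For the second level we write down a reaction energy in electronic energy between the minima at the two ends of the path at B3LYP/def2-SVP//B3LYP-D3(BJ)/def2-SVP in the gas phase that comes to 62.8 kcal/mol.

For the third level the calculation gives a reaction energy in electronic energy between the minima at the two ends of the path at M06-2X/def2-TZVP//B3LYP-D3(BJ)/def2-SVP in the gas phase that comes to 63.7 kcal/mol.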